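What sits on the reacting atoms can be read straight from the drawing, `N#CC[C:4]#[N+:5][S-:1].C[C:8](C)=[N:3]CC#N>>C[C:8]1(C)[C:4](CC#N)=[N:5][S:1][N:3]1CC#N`. C4 carries a cyanomethyl group and is joined by a triple bond to N5, and N5 bears S1; the formal positive charge stands on N5 and the formal negative charge on S1. In the other partner C8 carries two methyl groups and a double bond to N3, and N3 carries a cyanomethyl group of its own. Two bonds form, C4-C8 and S1-N3. C8-N3 drops to a single bond, and C4-N5 is drawn triple on the left and double on the right. The ring of the product, as drawn, has five atoms.

The step drawn here, read from left to right, is a 1,3-dipolar cycloaddition of a nitrile sulfide to an imine. This way round is computed here as a rival to the other one; whether partners of these two kinds take it in an experiment is not said here.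

What has to be known before anyone quotes one height for this step? Which kind of energy is meant, and from which zero is it counted? Does the height stay put when the kind of energy changes? Does it stay put when the method changes on the same geometries?

What follows is electronic energy at ωB97M-V/def2-TZVP on geometries from B3LYP-D3(BJ)/def2-SVP in the gas phase wherever nothing else is named, with each barrier counted from the separated molecules. The saddle point then has a barrier in electronic energy above the separated molecules at ωB97M-V/def2-TZVP//B3LYP-D3(BJ)/def2-SVP in the gas phase that comes to 13.0 kcal/mol.

A sceptic asks next what a bare electronic energy leaves out, and takes the kinds one at a time. The zero-point correction brings a barrier in electronic energy with zero-point energy above the separated molecules at ωB97M-V/def2-TZVP//B3LYP-D3(BJ)/def2-SVP in the gas phase that comes to 14.5 kcal/mol. Enthalpy brings a barrier in enthalpy above the separated molecules at ωB97M-V/def2-TZVP//B3LYP-D3(BJ)/def2-SVP in the gas phase that comes to 13.6 kcal/mol. Free energy is the next question, and its harmonic form brings a barrier in free energy (harmonic, 1 atm) above the separated molecules at ωB97M-V/def2-TZVP//B3LYP-D3(BJ)/def2-SVP in the gas phase that comes to 29.2 kcal/mol. Does the treatment of the low modes matter? The calculation returns a barrier in free energy (low modes after Grimme, 1 atm) above the separated molecules at ωB97M-V/def2-TZVP//B3LYP-D3(BJ)/def2-SVP in the gas phase that comes to 29.2 kcal/mol. The same comparison exists on the footing of the geometries themselves, where going from electronic energy to free energy (harmonic, 1 atm) at B3LYP-D3(BJ)/def2-SVP in the gas phase raises the barrier, counted from the separated molecules, by 16.2 kcal/mol.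

One convention remains to be examined. The standard state of a free energy for a dissolved species is the fixed reference concentration at which every molecule in the balance is taken to stand. On that reference the harmonic form stands at a barrier in free energy (harmonic, 1 M) above the separated molecules at ωB97M-V/def2-TZVP//B3LYP-D3(BJ)/def2-SVP in the gas phase that comes to 27.3 kcal/mol. The treatment of the low modes stands at a barrier in free energy (low modes after Grimme, 1 M) above the separated molecules at ωB97M-V/def2-TZVP//B3LYP-D3(BJ)/def2-SVP in the gas phase that comes to 27.3 kcal/mol.

Now hold the structures still and ask only what the method does. On the geometries optimised at B3LYP-D3(BJ)/def2-SVP, the saddle point's and those of the minima on both sides, the barrier in electronic energy above the separated molecules in the gas phase comes to 6.8 kcal/mol at B3LYP-D3(BJ)/def2-SVP, 20.8 kcal/mol at B3LYP/6-31G(d), 6.5 kcal/mol at PBE0-D3(BJ)/def2-SVP, 14.4 kcal/mol at ωB97X-D/6-311+G(d,p) and 13.0 kcal/mol at ωB97M-V/def2-TZVP. Each of these can also be checked on its own. Set against B3LYP-D3(BJ)/def2-SVP, B3LYP/6-31G(d)//B3LYP-D3(BJ)/def2-SVP raises the barrier, counted from the separated molecules, by 14.0 kcal/mol, both in electronic energy in the gas phase. Next in line, set against B3LYP-D3(BJ)/def2-SVP, PBE0-D3(BJ)/def2-SVP//B3LYP-D3(BJ)/def2-SVP moves the barrier, counted from the separated molecules, by 0.3 kcal/mol, which counts as about the same, both in electronic energy in the gas phase. The remaining check is this one: set against B3LYP-D3(BJ)/def2-SVP, ωB97X-D/6-311+G(d,p)//B3LYP-D3(BJ)/def2-SVP raises the barrier, counted from the separated molecules, by 7.6 kcal/mol, both in electronic energy in the gas phase.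

Where does the step lead? The step shows a reaction energy in electronic energy between the minima at the two ends of the path at B3LYP-D3(BJ)/def2-SVP in the gas phase that comes to -20.3 kcal/mol. It also shows a reaction energy in electronic energy between the minima at the two ends of the path at ωB97M-V/def2-TZVP//B3LYP-D3(BJ)/def2-SVP in the gas phase that comes to -31.7 kcal/mol.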